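Look at the pyridine ring of `[N-:7]=[N+:9]=[N:8][c:2]1cc(-c2ccc(Br)cc2)cc[n:3]1` and the reacting atoms are easy to find. C2 carries the azide group through N8, and N3, the ring nitrogen, is its direct neighbour in the ring. The azide is a chain of three nitrogens: N8 on the ring carbon, N9 in the middle with a formal plus charge, and N7 at the free end with a formal minus charge. N3 carries no substituent and no hydrogen. The other ring neighbours of C2 and N3 are plain ring carbons, each with one hydrogen. The one further substituent is a bromophenyl group. It sits on the ring carbon opposite N3, with one ring carbon between it and C2, and its bromine stands on the phenyl carbon opposite the link between the two rings.

In the reaction, the free end of the azide bonds to the ring nitrogen: N3-N7 forms. That is the one new bond as drawn, and no bond breaks. C2-N8 gains double-bond character. The five atoms N3, N7, N9, N8 and C2 now make up a new five-membered ring of four nitrogens and one carbon, and the formal charges of the azide are gone. This new ring shares C2 and N3 with the six-membered ring, which gives the fused bicycle `Brc1ccc(-c2cc[n:3]3[n:7][n:9][n:8][c:2]3c2)cc1`. N3 is now bonded to C2, to N7 and to its ring carbon. The bromophenyl group stays on the same carbon of the six-membered ring, and the bromine stays on the phenyl ring. Starting material and product are isomers.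

57 reactions that we have computed ourselves make up a card of this reaction's class: each, as drawn, an azide-tetrazole ring closure, each with a path that joins its two ends; all of them start from a 2-azidopyridine with a group at position 4. A barrier counts from the minimum at the reactant end of the path; all energies are electronic, at ωB97M-V/def2-TZVP//B3LYP-D3(BJ)/def2-SVP in the gas phase. Eight of ten barriers of the card lie between 19.7 kcal/mol and 20.4 kcal/mol; the median is 20.1 kcal/mol. Tried on its own members, each left out in turn, the median of the others misses the calculated barrier by 0.2 kcal/mol on the mean; 100% of these estimates lie within two kcal/mol. Made without this reaction, the estimate is 20.1 kcal/mol. The barrier from the calculation itself is 20.2 kcal/mol. Among the card's barriers this one lies inside the span that holds eight of ten. At 0.1 kcal/mol too low, the estimate's miss is about as large as the card's mean error of 0.2 kcal/mol. At the saddle point, N3-N7 measures 1.97 Å to 1.99 Å in eight of ten of the card's reactions, 1.98 Å by the card's estimate and 1.98 Å in the calculation. The saddle point is early, judged by how far the bond changes have come.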